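The groups around the reacting atoms can be read off the drawing: `CC[C@@H:9](CC(=O)OC)[C:6](=O)[CH:8]=[N+:5]=[N-:3]>>CC[C@@H:9](CC(=O)OC)[CH:8]=[C:6]=O.[N:5]#[N:3]`.

The step drawn here, read from left to right, is a Wolff rearrangement.

What sits at the reacting atoms on the left? C8 carries one hydrogen and the diazo group, with N5 formally positive and N3 formally negative. C6 is a carbonyl carbon, bonded to its oxygen, to C8 and to C9. C9 carries a hydrogen, an ethyl group and a methylene group that leads on to a methyl ester. The molecule is a diazo ketone.

What stands on the right? There are two molecules. One is a ketene, `CC[C@H:9]([CH:8]=[C:6]=O)CC(=O)OC`, with C6 doubly bonded to its oxygen and to C8. The other is dinitrogen, `[N:5]#[N:3]`, made of N5 and N3 alone, with no formal charge on either atom.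

Which bonds are new and which are gone? C9-C8 forms, and C9-C6 breaks. C8-N5 breaks as well, and N5 leaves with N3. C6-C8 rises to a double bond. N5-N3, drawn double on the left, is drawn triple on the right.

A reaction energy is the difference between the separate, relaxed molecules of the two sides; both levels are run on one set of geometries, from B3LYP-D3(BJ)/def2-SVP; electronic energies in the gas phase are used throughout. This step's reaction energy is -20.9 kcal/mol at B3LYP-D3(BJ)/def2-SVP and -32.9 kcal/mol at ωB97M-V/def2-TZVP, a shift of -12.0 kcal/mol. Over 110 counted steps of this class, the same change of level shifts the reaction energy by -11.2 kcal/mol in the median, by -12.1 kcal/mol to -10.9 kcal/mol in eight of ten; this step, one of those counted, lies inside that span. On a further step of the class, take 11.2 kcal/mol off its reaction energy at B3LYP-D3(BJ)/def2-SVP to estimate the one at ωB97M-V/def2-TZVP, usually to within 0.9 kcal/mol, as far as that span reaches from the median; such a margin covers the move from one level to the other and says nothing of the error left at the second. Worked on this step, -20.9 kcal/mol less 11.2 kcal/mol makes -32.1 kcal/mol, where ωB97M-V/def2-TZVP gives -32.9 kcal/mol; 0.8 kcal/mol apart, inside the margin.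

How often such an estimate holds was counted on some computed cases of the class; for further cases it may hold less often.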